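The reactant is a guanidine with a vinyl group on one nitrogen and two methyl groups on another: `C=[CH:8]/[N:1]=[C:7](/N)[N:9](C)C>>C=[CH:8][N:9](C)C.N[C:7]#[N:1]`. A carbon-nitrogen bond forms, two carbon-nitrogen bonds break and a carbon-nitrogen double bond becomes a triple bond: this pattern the step shares with the other members of its class, steps that start from one molecule, all from a public data set, all recomputed at one level. The class takes in which changing bonds share an atom and leaves out all else in a structure; in size the members go up to 9 non-hydrogen atoms.

Which groups stand at the reacting atoms? C7 is the central carbon of the guanidine and bears three nitrogens: N1 by a double bond, N9 by a single bond, and a plain amino group. N1 has two neighbours, C7 and C8, and carries no hydrogen. C8 is the inner carbon of the vinyl group, with one hydrogen and a double bond to the methylene end. N9 is a tertiary nitrogen, bonded to C7 and to two methyl groups.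

Which bonds change between these atoms? N9-C8 forms. C8-N1 and N9-C7 break. C7-N1 rises to a triple bond.

What shape do the reacting atoms take at the saddle point? There they form a ring of four atoms: C7, N1, C8, N9.

What comes out of the step? Two molecules do. In the enamine `C=[CH:8][N:9](C)C`, N9 now bears the vinyl group through C8 beside its two methyl groups. In cyanamide, `[N:1]#[C:7]N`, C7 now bears the amino group and a triple bond to N1, and N1 has C7 as its only neighbour.

Measured from the minimum at the reactant end of the path, the two barriers share one level, B3LYP-D3(BJ)/def2-SVP, which also gave geometries and harmonic frequencies; the gas counts as ideal, 1 atm, 298.15 K; in this class one molecule passes through the saddle point. From electronic to Gibbs free energy a barrier adds three changes: zero-point energy, thermal enthalpy, and entropy times minus the temperature. This step's barrier: 78.4 kcal/mol in electronic energy, 77.6 kcal/mol in free energy; the correction is -0.8 kcal/mol. Over 36 counted steps of the class: a median correction of -1.9 kcal/mol, -2.9 kcal/mol to -1.0 kcal/mol for four in five; this step's correction lies over that range. The rule to carry over: electronic barrier less 1.9 kcal/mol gives the barrier in free energy, within 1.0 kcal/mol for at least four in five counted steps. The rule's answer for this step is 76.5 kcal/mol, the calculated barrier 77.6 kcal/mol; they part by 1.1 kcal/mol: outside the margin.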